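The azide `C=C[N:9]=[N+:6]=[N-:8]` has a vinyl group on N9, N6 in the middle of the nitrogen chain, and a terminal N8 that carries no substituent. The alkene `C[C:7](CO)=[CH2:2]` has two distinct ends: C2 is a methylene end with two hydrogens, while C7 carries a methyl group and a hydroxymethyl group. Each partner therefore brings one substituted reacting atom and one bare one. Two orientations are open to the ring closure. Each joins N9 and N8 to the two alkene carbons and leaves N6 between the nitrogens, in a ring of five atoms as drawn.

The substituted carbon at substituted nitrogen path is drawn `C=C[N:9]=[N+:6]=[N-:8].C[C:7](CO)=[CH2:2]>>C=C[N:9]1[N:6]=[N:8][CH2:2][C@@:7]1(C)CO`. Here N9-C7 and N8-C2 form, and the product is `C=C[N:9]1[N:6]=[N:8][CH2:2][C@@:7]1(C)CO`, with C7 bonded to the vinyl-bearing nitrogen. The substituted carbon at terminal nitrogen path is drawn `C=C[N:9]=[N+:6]=[N-:8].C[C:7](CO)=[CH2:2]>>C=C[N:9]1[N:6]=[N:8][C@@:7](C)(CO)[CH2:2]1`. Here N9-C2 and N8-C7 form, and the product is `C=C[N:9]1[CH2:2][C@:7](C)(CO)[N:8]=[N:6]1`, with C7 bonded to the terminal nitrogen. On both paths N9-N6 drops to a single bond, and the alkene bond between C2 and C7 drops to a single bond.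

From the structures one would expect the filled orbital of the alkene to meet the empty orbital of the azide. The forecaster mistakenly thought that this pairing alone would send C2 to N9 and C7 to N8, but the azide's empty orbital is larger on N8 than on N9, which favours joining C2 to N8. The forecaster reasoned that the opposite pairing of orbitals should also count in a vinyl azide. It reasoned that excess charge on N8 and depletion on N9 should place C7 next to N9, but this mistakes the polarity of the azide, whose more electron-rich, nucleophilic end is the substituted N9. The forecaster thought that the flat vinyl group on N9 should leave room beside C7. The forecaster expected that the path forming N9-C7 would have the lower barrier. What follows is electronic energy at ωB97M-V/def2-TZVP on geometries from B3LYP-D3(BJ)/def2-SVP in the gas phase, with each barrier counted from the separated molecules, wherever nothing else is named. The blind forecast that the substituted carbon at substituted nitrogen path would have the lower barrier does not hold: the barrier in electronic energy above the separated molecules at ωB97M-V/def2-TZVP//B3LYP-D3(BJ)/def2-SVP in the gas phase on the substituted carbon at substituted nitrogen path, 21.4 kcal/mol, and that on the substituted carbon at terminal nitrogen path, 20.6 kcal/mol, are about the same.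

Each path passes through a transition state in which the reacting atoms form a ring of five atoms. For the progress of the new bonds, bond orders are Wiberg bond orders in the IAO basis, at B3LYP-D3(BJ)/def2-SVP. The transition state is early in both paths. The optimised saddle point of the substituted carbon at substituted nitrogen path brings its two forming bonds into view: N9-C7 at the transition state of the substituted carbon at substituted nitrogen path, 2.20 Å, is longer than N8-C2, 2.10 Å. In bond order, N9-C7 stands at 30% of its change in bond order at the transition state of the substituted carbon at substituted nitrogen path, and N8-C2 stands at 39% of its change in bond order. Next comes the saddle point of the substituted carbon at terminal nitrogen path: N9-C2 at the transition state of the substituted carbon at terminal nitrogen path, 2.17 Å, and N8-C7, 2.18 Å, are about the same. As for bond order on this path, N9-C2 stands at 32% of its change in bond order at the transition state of the substituted carbon at terminal nitrogen path, and N8-C7 stands at 34% of its change in bond order.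

With both geometries in hand, the two barriers can be set against each other: the barrier in electronic energy above the separated molecules at ωB97M-V/def2-TZVP//B3LYP-D3(BJ)/def2-SVP in the gas phase of the substituted carbon at terminal nitrogen path and that of the substituted carbon at substituted nitrogen path lie 0.8 kcal/mol apart, which counts as about the same. The substituted carbon at terminal nitrogen path and the substituted carbon at substituted nitrogen path lie too close to name a winner. The two ring products can be compared in the same way, and the calculation sets them side by side: the reaction energy in electronic energy between the separate, relaxed molecules of the two sides at ωB97M-V/def2-TZVP//B3LYP-D3(BJ)/def2-SVP in the gas phase on the substituted carbon at terminal nitrogen path, -37.1 kcal/mol, is lower than that on the substituted carbon at substituted nitrogen path, -33.7 kcal/mol. One further comparison concerns the same two saddle points: the barrier in electronic energy above the separated molecules at B3LYP-D3(BJ)/def2-SVP in the gas phase on the substituted carbon at terminal nitrogen path, 12.3 kcal/mol, is lower than that on the substituted carbon at substituted nitrogen path, 14.8 kcal/mol.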